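In the step `CO[C:8]1=[CH:7][C@H:4](Oc2ccccc2)[C:3]1=O>>CO[C:8](/[CH:7]=[CH:4]/Oc1ccccc1)=[C:3]=O`, start with the bonds that have to change. C3-C4 breaks. C3-C8 rises to a double bond, C7-C4 rises to a double bond, and C8-C7 drops to a single bond. Which groups ride along? The methoxy group stands on C8, the phenoxy group stands on C4, and C3 carries the carbonyl oxygen. The reactant has a four-membered ring, and the product has none.

The step drawn here, read from left to right, is an electrocyclic ring opening of a cyclobutenone to a vinylketene.

Now for the question of the day: how high is the barrier of this step? And when a colleague quotes "the barrier", which number is meant? Is it the bare electronic energy, or an energy that includes the vibrations? Does the treatment of the low modes touch the number? Does the standard state?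

Here is the convention: the level is ωB97M-V/def2-TZVP//B3LYP-D3(BJ)/def2-SVP in the gas phase and the energies are given in electronic energy, unless something else is named; a barrier is counted from the reactant at its lowest located minimum.

Start from the bare electronic energy. For this saddle point, the calculation gives a 31.4 kcal/mol barrier in electronic energy above the reactant at its lowest located minimum at ωB97M-V/def2-TZVP//B3LYP-D3(BJ)/def2-SVP in the gas phase. Keep that number in mind as your reference.

What happens once the nuclei are allowed their vibrations? With zero-point energy included, the step has a 29.6 kcal/mol barrier in electronic energy with zero-point energy above the reactant at its lowest located minimum at ωB97M-V/def2-TZVP//B3LYP-D3(BJ)/def2-SVP in the gas phase. You can also state the step from one kind of energy to the next as a shift: going from electronic energy to electronic energy with zero-point energy at B3LYP-D3(BJ)/def2-SVP in the gas phase lowers the barrier, counted from the reactant at its lowest located minimum, by 1.8 kcal/mol.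

Next comes enthalpy. The enthalpy of activation is the enthalpy difference between the saddle point and the reactant, with the zero-point and thermal energy of the nuclei counted on top of the electronic energy. For this ring opening you get a 29.7 kcal/mol barrier in enthalpy above the reactant at its lowest located minimum at ωB97M-V/def2-TZVP//B3LYP-D3(BJ)/def2-SVP in the gas phase.

And free energy? Here the calculation arrives at a 29.5 kcal/mol barrier in free energy (harmonic, 1 atm) above the reactant at its lowest located minimum at ωB97M-V/def2-TZVP//B3LYP-D3(BJ)/def2-SVP in the gas phase. Written as a shift, going from electronic energy to free energy (harmonic, 1 atm) at B3LYP-D3(BJ)/def2-SVP in the gas phase lowers the barrier, counted from the reactant at its lowest located minimum, by 1.9 kcal/mol.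

What about the low modes? Treat them the Grimme way and you hold a 29.5 kcal/mol barrier in free energy (low modes after Grimme, 1 atm) above the reactant at its lowest located minimum at ωB97M-V/def2-TZVP//B3LYP-D3(BJ)/def2-SVP in the gas phase.

That leaves the standard state. Change it in the harmonic treatment and the step has a 29.5 kcal/mol barrier in free energy (harmonic, 1 M) above the reactant at its lowest located minimum at ωB97M-V/def2-TZVP//B3LYP-D3(BJ)/def2-SVP in the gas phase. Change it in the Grimme treatment and you hold a 29.5 kcal/mol barrier in free energy (low modes after Grimme, 1 M) above the reactant at its lowest located minimum at ωB97M-V/def2-TZVP//B3LYP-D3(BJ)/def2-SVP in the gas phase.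

So much for the climb. Where does the step lead?

The step has a reaction energy in electronic energy between the minima at the two ends of the path at ωB97M-V/def2-TZVP//B3LYP-D3(BJ)/def2-SVP in the gas phase that comes to 12.8 kcal/mol.

It also has a reaction energy in electronic energy between the minima at the two ends of the path at B3LYP-D3(BJ)/def2-SVP in the gas phase that comes to 10.5 kcal/mol.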